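`N#CC[N:2]=[N+:6]=[N-:1].CC(=O)[C:3]#[CH:4]`

Look at the two partners and start with what hangs on them. On one side you have an azide, a chain of three nitrogens, N2, N6 and N1. N2 carries a methylene group, and that methylene group carries a cyano group. On the other side you have a terminal alkyne: C4 bears one hydrogen, and C3 bears an acetyl group, so a carbonyl carbon stands right next to C3. Here is the whole reaction as drawn: `N#CC[N:2]=[N+:6]=[N-:1].CC(=O)[C:3]#[CH:4]>>CC(=O)[c:3]1[n:2](CC#N)[n:6][n:1][cH:4]1`.

What do the formal charges say? N6 is drawn with a plus charge, N1 with a minus charge, and N2 is neutral. Between C3 and C4 you see a triple bond, and between N6 and N1 a double bond.

Which atoms find each other? Read the labels across the arrow. N2, the nitrogen with the cyanomethyl chain, ends up bonded to C3, the carbon with the acetyl group. N1, the end of the azide with no substituent, ends up bonded to C4, the carbon with the hydrogen. So the two ends of the azide meet the two ends of the alkyne. Two bonds form, N2-C3 and N1-C4, and none breaks. Nothing leaves: every atom of both partners is in the product. The cyano group and the carbonyl group stand unchanged on both sides of the arrow.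

What does that make? The product holds a triazole, a five-membered ring of three nitrogens and two carbons. Walk round it and you meet N2, N6, N1, C4 and C3, and then N2 again. N2 has three neighbours there: N6, C3 and the methylene carbon. C4 keeps its hydrogen and has N1 and C3 as neighbours. The acetyl group and the cyanomethyl chain stand on adjacent ring atoms, C3 and N2.

How high is the barrier on the way to this product?

No structure was relaxed in a solvent: each number there rests on single points at the gas-phase geometries and is set against the gas phase; energies are electronic, at B3LYP-D3(BJ)/def2-SVP, the barrier counted from the complex of the two partners; 0.5 kcal/mol or less counts as about the same. The calculation finds a barrier of 18.3 kcal/mol in the gas phase. In acetonitrile the conductor-like model lowers the barrier by 0.5 kcal/mol and SMD lowers it by 0.9 kcal/mol: the first counts as about the same as in the gas phase. In toluene the conductor-like model lowers the barrier by 0.2 kcal/mol and SMD lowers it by 0.8 kcal/mol: the first counts as about the same as in the gas phase. Acetonitrile and toluene leave the barrier 0.3 kcal/mol apart, which counts as about the same, both in the conductor-like model. By charge is meant the IAO charge. The labelled atoms are N1, N2 and N6 of the azide and C3 and C4 of the alkyne, and at them the bonds N2-C3 and N1-C4 form, with N6-N1 and C3-C4 as the two bonds whose computed order goes down. The labelled atoms bear 0.22 e less charge, whatever its sign, at the transition state than at the reactant end of the path. Of every 100 of the 7,221 steps computed alike whose labelled atoms bear over 0.10 e less charge, signs aside, at the transition state, acetonitrile in the conductor-like model lowers the barrier in 31, leaves it about the same in 37 and raises it in 32: this step is one of the 37 with about the same barrier; in SMD acetonitrile lowers this step's barrier.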